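Let us start with the ring of atoms in which the bonds change, and for that we put the step on the board: `CO[C:6]1=[CH:8][CH:5]=[CH:3]CC1.CC[C:1]#[C:7]C(=O)OC>>CC[C:1]1=[C:7](C(=O)OC)[C@@H:3]2CC[C@@:6]1(OC)[CH:8]=[CH:5]2`. At the saddle point the reacting atoms form a ring of six atoms, and we walk round it: C6, C8, C5, C3, C7, C1. Four of these atoms come from the diene, C6, C8, C5 and C3, and two come from the alkyne, C1 and C7.

Now we read the drawing. C6 carries the methoxy group, C3 at the other end of the diene carries a hydrogen, C1 carries the ethyl group and C7 carries the ester group. Two bonds form, C6-C1 and C3-C7. C6-C1 joins the carbon with the methoxy group to the carbon with the ethyl group, and C3-C7 joins the other diene end to the carbon with the ester group. C8-C5 rises to a double bond, and C6-C8 and C5-C3 each drop to a single bond. C1-C7 is a triple bond on the left and a double bond on the right.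

As drawn, from left to right, this step is a Diels-Alder reaction with an alkyne as the dienophile. Turning an acyl group about its bond to the alkyne carbon can give more than one saddle point, and only one of them is given here, so its barrier is not shown to be the lowest; in a check of twelve reactions of ester and ketone alkynes (b3lyp-d3bj with def2-svp, three starts each, one group turned) two or three were found, the next about as high as the lowest on ten.

We take our structures from B3LYP-D3(BJ)/def2-SVP in the gas phase: the saddle point and the minima on both sides are optimised there. The other two levels on our board, M06-2X/6-311+G(d,p) and ωB97X-D/def2-SVP, are single points on those structures. We have two questions. What does each of these levels do to the barrier of this one saddle point? And what reaction energy does each level give for this step?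

One note for the board: unless the sentence names something else, read every energy as electronic energy at B3LYP-D3(BJ)/def2-SVP in the gas phase and every barrier as measured from the separated molecules. We take the shifts now. Going from B3LYP-D3(BJ)/def2-SVP to M06-2X/6-311+G(d,p)//B3LYP-D3(BJ)/def2-SVP, in electronic energy in the gas phase, raises the barrier, counted from the separated molecules, by 5.3 kcal/mol. Staying with the same structures, we turn to the other single point, where going from B3LYP-D3(BJ)/def2-SVP to ωB97X-D/def2-SVP//B3LYP-D3(BJ)/def2-SVP, in electronic energy in the gas phase, raises the barrier, counted from the separated molecules, by 5.1 kcal/mol. Now the barriers themselves, written out in a column. Keeping the structures of the saddle point and of the minima on both sides as B3LYP-D3(BJ)/def2-SVP gave them, the barrier in electronic energy above the separated molecules in the gas phase is 13.6 kcal/mol at B3LYP-D3(BJ)/def2-SVP, 18.9 kcal/mol at M06-2X/6-311+G(d,p) and 18.7 kcal/mol at ωB97X-D/def2-SVP.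

Now the reaction energies, our second question, for the same three levels in the same order. We write down a -49.0 kcal/mol reaction energy at B3LYP-D3(BJ)/def2-SVP in the gas phase, in electronic energy, between the separate, relaxed molecules of the two sides. Beside it goes a -47.1 kcal/mol reaction energy at M06-2X/6-311+G(d,p)//B3LYP-D3(BJ)/def2-SVP in the gas phase, in electronic energy, between the separate, relaxed molecules of the two sides. The last line on the board carries a -54.2 kcal/mol reaction energy at ωB97X-D/def2-SVP//B3LYP-D3(BJ)/def2-SVP in the gas phase, in electronic energy, between the separate, relaxed molecules of the two sides.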